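`COC(OC)[C:5]1([C:9](=[O:4])[N-:2][Cl:1])CC1`

Question: what is the barrier of the step below, and which different numbers can correctly stand for that one saddle point?

The anion holds a carbonyl carbon, C9, double-bonded to O4. C9 also carries the negatively charged nitrogen N2, and N2 carries Cl1. The molecule contains a three-membered carbon ring. One of its ring carbons is C5, which bears C9 and a further carbon with two methoxy groups.

The step as drawn is `COC(OC)[C:5]1([C:9](=[O:4])[N-:2][Cl:1])CC1>>COC(OC)[C:5]1([N:2]=[C:9]=[O:4])CC1.[Cl-:1]`.

The step drawn here, read from left to right, is a Hofmann rearrangement of an N-haloamide anion to an isocyanate and a halide ion.

Reading the two sides against each other, one bond forms, C5-N2, and two break, C5-C9 and N2-Cl1. C9-N2 rises to a double bond. Cl1 leaves as a chloride ion, and C5 ends up attached to nitrogen. How high is the saddle point of this change? What happens to that height as one kind of energy replaces another? From which point is it counted? And where does the step end?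

Unless something else is named, an energy here is an electronic energy at ωB97M-V/def2-TZVP on geometries from B3LYP-D3(BJ)/ma-def2-SVP (with p functions on hydrogen) in a conductor-like polarizable continuum model of water and a barrier is counted from the reactant at its lowest located minimum; the geometries were optimised in that medium too.

On that footing the step has a 22.3 kcal/mol barrier above the reactant at its lowest located minimum, in electronic energy at ωB97M-V/def2-TZVP//B3LYP-D3(BJ)/ma-def2-SVP (with p functions on hydrogen) in a conductor-like polarizable continuum model of water.

Now the kinds of energy, taken in turn. Adding the zero-point term brings a 20.5 kcal/mol barrier above the reactant at its lowest located minimum, in electronic energy with zero-point energy at ωB97M-V/def2-TZVP//B3LYP-D3(BJ)/ma-def2-SVP (with p functions on hydrogen) in a conductor-like polarizable continuum model of water. The next kind is enthalpy, which gives a 20.8 kcal/mol barrier above the reactant at its lowest located minimum, in enthalpy at ωB97M-V/def2-TZVP//B3LYP-D3(BJ)/ma-def2-SVP (with p functions on hydrogen) in a conductor-like polarizable continuum model of water. Free energy comes next, with a 20.1 kcal/mol barrier above the reactant at its lowest located minimum, in free energy (harmonic, 1 atm) at ωB97M-V/def2-TZVP//B3LYP-D3(BJ)/ma-def2-SVP (with p functions on hydrogen) in a conductor-like polarizable continuum model of water.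

The treatment of low modes after Grimme gives each vibration an entropy between that of a harmonic oscillator and that of a free rotor, closer to the rotor the softer the vibration, while zero-point energy and enthalpy stay harmonic. With this treatment the calculation arrives at a 20.0 kcal/mol barrier above the reactant at its lowest located minimum, in free energy (low modes after Grimme, 1 atm) at ωB97M-V/def2-TZVP//B3LYP-D3(BJ)/ma-def2-SVP (with p functions on hydrogen) in a conductor-like polarizable continuum model of water.

The standard state is the remaining choice among the kinds of energy. Taken at the other standard state, the harmonic treatment has a 20.1 kcal/mol barrier above the reactant at its lowest located minimum, in free energy (harmonic, 1 M) at ωB97M-V/def2-TZVP//B3LYP-D3(BJ)/ma-def2-SVP (with p functions on hydrogen) in a conductor-like polarizable continuum model of water. The low-mode treatment at that standard state has a 20.0 kcal/mol barrier above the reactant at its lowest located minimum, in free energy (low modes after Grimme, 1 M) at ωB97M-V/def2-TZVP//B3LYP-D3(BJ)/ma-def2-SVP (with p functions on hydrogen) in a conductor-like polarizable continuum model of water.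

Next comes the starting point of the count. One anion reacts, so the count involves a single molecule. A zero of its own lies on the path itself, and it gives a 22.3 kcal/mol barrier above the minimum at the reactant end of the path, in electronic energy at ωB97M-V/def2-TZVP//B3LYP-D3(BJ)/ma-def2-SVP (with p functions on hydrogen) in a conductor-like polarizable continuum model of water.

The path ends at `COC(OC)C1(N=C=O)CC1` and `[Cl-]`. The step has a reaction energy that comes to -39.0 kcal/mol between the minima at the two ends of the path, in electronic energy at ωB97M-V/def2-TZVP//B3LYP-D3(BJ)/ma-def2-SVP (with p functions on hydrogen) in a conductor-like polarizable continuum model of water. The same path also has a reaction energy that comes to -46.7 kcal/mol between the minima at the two ends of the path, in electronic energy at B3LYP-D3(BJ)/ma-def2-SVP (with p functions on hydrogen) in a conductor-like polarizable continuum model of water.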